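Look at the reactant with me, `C[C@@H:2](c1ccncc1)/[CH:5]=[CH:7]\[CH:1]=[CH2:6]`. What sits on the reacting atoms? C2 carries a methyl group, a pyridyl ring joined through the carbon opposite its nitrogen, the hydrogen H2, and the chain carbon C5. From C5 the chain runs on through C7 and C1 to the methylene end C6, with double bonds drawn at C5-C7 and C1-C6. In the product, `C/[C:2](c1ccncc1)=[CH:5]\[CH:7]=[CH:1]/[CH3:6]`, the former H2 stands on C6, which has become a methyl group.

Which bonds must change for that? H2-C2 breaks and H2-C6 forms. C2-C5 rises to a double bond, and so does C7-C1. C5-C7 drops to a single bond, and so does C1-C6. One hydrogen has travelled from one end of a chain of five carbons to the other, and the two double bonds have each moved along by one position. The new C2-C5 double bond now stands next to the pyridyl ring.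

How high is the saddle point of this shift? Before you hear any figure, ask what it is counted in and from where. Here is the convention: energies are given in electronic energy at ωB97M-V/def2-TZVP//B3LYP-D3(BJ)/def2-SVP in the gas phase, unless something else is named, and a barrier is counted from the reactant at its lowest located minimum.

With that settled, the hydrogen shift shows a barrier of 37.0 kcal/mol in electronic energy above the reactant at its lowest located minimum at ωB97M-V/def2-TZVP//B3LYP-D3(BJ)/def2-SVP in the gas phase.

Is the lowest minimum the only place to start counting? Follow the path back from the saddle point and you arrive at a minimum of its own, and from there the calculation finds a barrier of 34.5 kcal/mol in electronic energy above the minimum at the reactant end of the path at ωB97M-V/def2-TZVP//B3LYP-D3(BJ)/def2-SVP in the gas phase.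

Now keep the geometries and the starting point as they are and exchange only the level. What does each one say? Side by side, on the geometries optimised at B3LYP-D3(BJ)/def2-SVP, the saddle point's and those of the minima on both sides, the barrier in electronic energy above the reactant at its lowest located minimum in the gas phase comes to 32.6 kcal/mol at B3LYP-D3(BJ)/def2-SVP, 35.4 kcal/mol at B3LYP/6-31G(d), 34.2 kcal/mol at B3LYP-D3(BJ)/def2-TZVP, 36.4 kcal/mol at ωB97X-D/6-311+G(d,p) and 37.0 kcal/mol at ωB97M-V/def2-TZVP.

You can also read these against the level at which the geometries were optimised. As a first case, going from B3LYP-D3(BJ)/def2-SVP to B3LYP-D3(BJ)/def2-TZVP//B3LYP-D3(BJ)/def2-SVP, in electronic energy in the gas phase, raises the barrier, counted from the reactant at its lowest located minimum, by 1.6 kcal/mol. Next, going from B3LYP-D3(BJ)/def2-SVP to B3LYP/6-31G(d)//B3LYP-D3(BJ)/def2-SVP, in electronic energy in the gas phase, raises the barrier, counted from the reactant at its lowest located minimum, by 2.8 kcal/mol. And then, going from B3LYP-D3(BJ)/def2-SVP to ωB97X-D/6-311+G(d,p)//B3LYP-D3(BJ)/def2-SVP, in electronic energy in the gas phase, raises the barrier, counted from the reactant at its lowest located minimum, by 3.8 kcal/mol.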